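The problem concerns the addition of water to a hydroxy amide with a rearrangement of the carbon skeleton, `C[CH:4](O)[CH2:6][C:8](N)=[O:5].[OH2:9]>>C[CH:4](O)[C:8](N)([OH:5])[CH2:6][OH:9]`. How high is the barrier, and which of the two new bonds between heavy atoms, C8-C4 or C6-O9, is further along at the transition state? On the convention of the answer: energies are given in electronic energy at B3LYP-D3/TZVP in the gas phase, unless something else is named, and a barrier is counted from the separate reactants, each as the data set optimised it on its own. The saddle point and the energies, at B3LYP-D3/TZVP, come from the RGD1 data set, which assigned the saddle point to this reaction with a trained classifier and reports no path followed from it at a DFT level; ours, on the data set's geometries, are the bond orders and charges, at B3LYP-D3(BJ)/def2-SVP.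

The solution begins with the drawn structures. In the reactant `C[CH:4](O)[CH2:6][C:8](N)=[O:5]` the methylene carbon C6 stands between the carbinol carbon C4 and the amide carbon C8, and C8 carries a double bond to O5. In the product `C[CH:4](O)[C:8](N)([OH:5])[CH2:6][OH:9]` C4 is bonded to C8, and C6 carries the oxygen O9 that came with the water molecule. Between the two pictures three bonds form, namely C8-C4, C6-O9 and O5-H9. Two bonds break, namely C4-C6 and O9-H9. The drawn double bond C8-O5 drops to a single bond. The reacting atoms C4, C6, O9, H9, O5 and C8 form a ring of six at the saddle point.

The questions to settle are how costly such a ring of changes is, and how the two new heavy-atom bonds stand in it. The forecaster reasoned that nothing in the reactant eases the step. It reasoned that the amino group deactivates the amide carbon toward attack, that no positive charge drives the migrating group, and that C6 would have to undergo a substitution with an alkyl carbon as leaving group. The forecaster judged that the hydroxyl group on C4 and the amino group on C8 would give only slight stabilisation. A very high barrier was therefore expected, of the kind the forecaster assumed for multi-bond rearrangements of saturated frameworks. On geometry, the forecaster pictured C4 roughly between C6 and C8, with the new bond to C8 expected to be long. It thought that O9 would come closer to C6 because the proton transfer to O5 should activate the water oxygen.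

For the height, the calculation gives a barrier of 84.8 kcal/mol in electronic energy at B3LYP-D3/TZVP in the gas phase (above the separate reactants, each as the data set optimised it on its own). On this quantity, the blind forecast of 65.0 kcal/mol for the barrier in electronic energy at B3LYP-D3/TZVP in the gas phase (above the separate reactants, each as the data set optimised it on its own) came out 19.8 kcal/mol too low. The two sides of the reaction are separated by a reaction energy of 20.9 kcal/mol in electronic energy at B3LYP-D3/TZVP in the gas phase (between the molecules of the two sides, each as the data set optimised it on its own). For the back reaction the calculation gives a 63.9 kcal/mol reverse barrier in electronic energy at B3LYP-D3/TZVP in the gas phase (above the product as the data set optimised it on its own).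

The geometry of the saddle point comes next. The calculation gives 1.80 Å for C8-C4 and 2.10 Å for C6-O9 and 1.59 Å for O5-H9 and 2.31 Å for C4-C6 and 1.04 Å for O9-H9 at the transition state. On the carbon-carbon contact, the forecast of 2.10 Å for C8-C4 came out 0.30 Å too long. On the carbon-oxygen contact, the forecast of 1.95 Å for C6-O9 came out 0.15 Å too short, which counts as a hit. The guess that C6-O9 would be the shorter of these two contacts, however, did not hold.

Distances between different pairs of elements are awkward to set against each other, and bond orders serve here; charges are IAO charges and bond orders are Wiberg bond orders in the IAO basis, at B3LYP-D3(BJ)/def2-SVP on the data set's geometries. For the two new heavy-atom bonds, the bond order of C6-O9 at the transition state, 0.33, is smaller than that of C8-C4, 0.59. As shares of each bond's own change, C8-C4 has made 63% of its change in bond order at the transition state, and C6-O9 has made 35% of its change in bond order. The breaking skeletal bond shows a bond order of 0.20 for C4-C6, and the bond within the water molecule shows a bond order of 0.67 for O9-H9. For these two against the new carbon-oxygen bond and against each other: C4-C6 is further along than C6-O9 at the transition state, and at the transition state, O9-H9 is less advanced than C4-C6. For the ring as a whole, the several forming and breaking bonds have made 45% of their change in bond order on average at the transition state, and the transition state is central.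

The answer: a barrier of 84.8 kcal/mol in electronic energy at B3LYP-D3/TZVP in the gas phase (above the separate reactants, each as the data set optimised it on its own); C8-C4 further along than C6-O9 at the transition state.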